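Notes to self on `C[C:8]1([CH3:7])N[CH:1]1O.[CH:6]#[CH:2]>>C[C:8](N[CH:1](O)[CH:2]=[CH2:6])=[CH2:7]`. Start with what sits where. The ring compound `C[C:8]1([CH3:7])N[CH:1]1O` is a three-membered ring made of C1, C8 and the nitrogen. C1 carries the hydroxyl group and one hydrogen. C8 carries two methyl groups; one of them is C7, and H7 is one of its hydrogens. The partner `[CH:6]#[CH:2]` is plain acetylene, with C2 and C6 as its two carbons and nothing on them but hydrogen.

Now the bookkeeping. C1-C8 breaks, which opens the ring on its carbon-carbon side, while the nitrogen stays attached to both carbons. C1-C2 forms, so the alkyne ends up on the carbon that bears the hydroxyl group. C7-H7 breaks and C6-H7 forms, meaning the hydrogen moves from the methyl group to the other alkyne carbon. C8-C7 rises to a double bond and C2-C6 drops to a double bond. The product is `[CH2:6]=[CH:2][CH:1](O)N[C:8](=[CH2:7])C`. The reacting atoms C1, C2, C6, H7, C7 and C8 make a ring of six atoms at the transition state.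

What would one guess from the drawing alone? The forecaster reasoned that the two lone-pair-bearing neighbours of C1 should steady any positive charge arising there as the ring bond stretches. It reasoned that the small ring should give that bond an extra push to open. The forecaster judged the hydrogen transfer from a plain methyl group to a plain alkyne carbon to be intrinsically costly. It therefore expected C1-C8 to change before C7-H7, with the hydrogen transfer completing in a second phase through a single saddle point. The forecaster pictured the saddle point as midway in overall progress, since one change should be advanced there and the other should hardly have started. For the height, the forecaster thought an unactivated alkyne should make the step demanding, and it expected the ring opening and the groups on C1 to ease it only in part.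

Conventions for what comes next: barriers are counted from the complex of the two partners; unless something else is named they are given in electronic energy, in the gas phase, at B3LYP-D3(BJ)/def2-SVP. Also, the bond orders are of Wiberg's kind, in the IAO basis.

Walking the path from the reactant end, the thing to check is where H7 sits and what the ring bond looks like: at 23% of the stretch of the path in which the bonds change the electronic energy at B3LYP-D3(BJ)/def2-SVP in the gas phase is 45.6 kcal/mol above the complex of the two partners, with C6-H7 at 1.77 Å (bond order 0.09), C1-C2 at 2.27 Å (0.11), C7-H7 at 1.11 Å (0.85), C1-C8 at 1.74 Å (0.78). At the top, the calculation gives a barrier of 61.2 kcal/mol in electronic energy above the complex of the two partners at B3LYP-D3(BJ)/def2-SVP in the gas phase. A single point on the same geometry yields a barrier of 69.0 kcal/mol in electronic energy above the complex of the two partners at ωB97M-V/def2-TZVP//B3LYP-D3(BJ)/def2-SVP in the gas phase. On the height, then, the blind forecast of 41.0 kcal/mol for the barrier in electronic energy above the complex of the two partners at B3LYP-D3(BJ)/def2-SVP in the gas phase came out 20.2 kcal/mol too low.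

Where is the top along the stretch? The transition state lies at 49% of the stretch of the path in which the bonds change. The blind forecast that the transition state would be central holds: judged by how far the bond changes have come, the transition state is central.

Next, the product end, looking again at the same four bonds: at 96% of the stretch of the path in which the bonds change the electronic energy at B3LYP-D3(BJ)/def2-SVP in the gas phase is 12.8 kcal/mol above the complex of the two partners, with C6-H7 at 1.09 Å (bond order 0.91), C1-C2 at 1.86 Å (0.89), C7-H7 at 1.95 Å (0.04), C1-C8 at 2.15 Å (0.05).

Do the bonds go one after another? As to the sequence, the blind forecast that C1-C8 would change before C7-H7 along the path has the numbers leaning in its favour: they put C1-C8 ahead early on, though not by enough on every measure for a firm call. Regarding the overall form of the path, the forecast that the path would run in two stages does not hold: along the path the bonds change in one stage.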